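Which bonds have to be made and broken in `C1CC([C:3]2=[CH:7][CH2:1][C:4](=[O:2])[CH2:8]2)C1>>[O+:2]#[C-:4].C1CC([C:3]([CH:7]=[CH2:1])=[CH2:8])C1`?

C1-C4 and C8-C4 break, and no pair of atoms that stands apart in the ketone is joined on the product side. As drawn, from left to right, this step is a cheletropic loss of carbon monoxide from a cyclic ketone to a diene.

The ketone `[O:2]=[C:4]1[CH2:1][CH:7]=[C:3](C2CCC2)[CH2:8]1` is a five-membered ring that runs C4, C1, C7, C3, C8 and back to C4. C4 is the carbonyl carbon: it carries O2 and no hydrogen, and its two ring neighbours, C1 and C8, are both methylene carbons. C3 and C7 share the double bond of the ring; C7 holds one hydrogen, and C3 holds a cyclobutyl group, a four-membered ring.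

On the product side, C4 and O2 stand alone as `[C-:4]#[O+:2]`. C4-O2, drawn double in the ketone, is drawn triple here, with a formal positive charge on O2 and a formal negative charge on C4. The other product is the diene `[CH2:1]=[CH:7][C:3](=[CH2:8])C1CCC1`, an open chain of C1, C7, C3 and C8. C1-C7 rises to a double bond. C3-C8 rises to a double bond. C7-C3 drops to a single bond. In the diene, the cyclobutyl group stands on an inner carbon, C3, and C1 and C8 are the two methylene ends.

All energies are electronic energies in the gas phase; by reaction energy is meant the difference between the separate, relaxed molecules of the two sides; both levels are run on one set of geometries, from B3LYP-D3(BJ)/def2-SVP. The reaction energy of this step is 24.0 kcal/mol at M06-2X/def2-TZVP, 25.5 kcal/mol at ωB97M-V/def2-TZVP: the reaction energy shifts by +1.5 kcal/mol. Among the 454 steps counted for this class, the median shift is +1.8 kcal/mol, with eight of ten between +1.0 kcal/mol and +2.6 kcal/mol; among those counted, this step lies inside that span. With a further step of this class in hand, add 1.8 kcal/mol to the value at M06-2X/def2-TZVP, and the result estimates its reaction energy at ωB97M-V/def2-TZVP, with a margin of 0.8 kcal/mol, that span's farthest reach from its median; the margin is on the shift between the two levels alone, not on how accurate either level is. Applied to this step, the rule turns 24.0 kcal/mol into 25.8 kcal/mol (plus 1.8 kcal/mol), where ωB97M-V/def2-TZVP gives 25.5 kcal/mol, 0.3 kcal/mol away, inside the margin.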